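`Fc1c(F)c(F)c([C:1]([CH:8]=[C:2]=[O:4])=[O:6])c(F)c1F.CO[C:3]#[CH:9]>>CO[c:3]1[o:6][c:1](-c2c(F)c(F)c(F)c(F)c2F)[cH:8][c:2](=[O:4])[cH:9]1`

`C[Si](C)(C)[C:1](=[O:6])[CH:8]=[C:2]=[O:4].CO[C:3]#[CH:9]>>CO[c:3]1[o:6][c:1]([Si](C)(C)C)[cH:8][c:2](=[O:4])[cH:9]1`

One class holds both reactions shown: taken from left to right as drawn, either one is a [4+2] cycloaddition of an alpha-oxoketene with an alkyne to a 4H-pyran-4-one.

The single change between the two structures is the group on C1: a pentafluorophenyl ring in the pentafluorophenyl member, a trimethylsilyl group in the trimethylsilyl member. The left-hand side of each reaction holds two molecules. One is the alpha-oxoketene, in which C1 carries that group, is double-bonded to the oxygen O6 and is joined to C8; C8 is double-bonded to C2, and C2 to O4. The other is the alkyne, identical in both members, whose triple bond joins C9 to C3, the carbon that bears the methoxy group.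

The right-hand side of each reaction holds one molecule with a six-membered ring containing one oxygen. Its ring atoms run O6, C1, C8, C2, C9, C3. Two new bonds close this ring, O6-C3 and C2-C9, and both members have them. No pair of bonded atoms comes fully apart. O6-C1 drops to a single bond, C8-C2 drops to a single bond, C1-C8 rises to a double bond, and the C3-C9 triple bond becomes a double bond.

On both sides the changed group sits on C1, itself an atom whose bonds change. C1 is also next to O6, one end of the new bond O6-C3, and it is two bonds from C2, one end of the new bond C2-C9.

Lower means more negative or less positive, and a lower member is named only where the two differ by more than 1.0 kcal/mol; only the medium changes; the reaction energies stay electronic and at B3LYP-D3(BJ)/def2-SVP; a reaction energy is, for both members, the difference between the separate, relaxed molecules of the two sides, left-hand side subtracted from right-hand side; the structures of reactants and products were optimised once, in the gas phase, and both media use them.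

Taken in the gas phase, the reaction energy is -75.9 kcal/mol in the pentafluorophenyl member's case and -79.0 kcal/mol in the trimethylsilyl member's; the two differ by 3.1 kcal/mol, with the trimethylsilyl member the lower.

The pentafluorophenyl member's reaction energy in a conductor-like polarizable continuum model of toluene amounts to -75.7 kcal/mol, the trimethylsilyl member's to -78.9 kcal/mol, so that the trimethylsilyl member lies 3.2 kcal/mol lower.

Subtracting the pentafluorophenyl member's reaction energy from the trimethylsilyl member's gives the energy of a formal exchange: the trimethylsilyl member's reaction forwards, the pentafluorophenyl member's backwards.

The pentafluorophenyl member's reaction energy shifts by +0.2 kcal/mol between the gas phase and the conductor-like model of toluene; the trimethylsilyl member's shifts by +0.1 kcal/mol: the difference goes from -3.1 kcal/mol to -3.2 kcal/mol, a change of 0.1 kcal/mol.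

From 229 reactions of this class 333 pairs were formed and counted: by size, reaction energies shift by 0.6 kcal/mol in the median and differences change by 0.2 kcal/mol; eight in ten differences change by no more than 0.5 kcal/mol; a lower member is named in the gas phase in 217 pairs; in the conductor-like model of toluene that member stays lower in 207, gives way in none, and the call is too close in 10; this pair is part of that count.

On a further pair from this class, take the difference as it stands in the gas phase and use that value in the conductor-like model of toluene: eight pairs out of ten stay within 0.5 kcal/mol; the lower member stays the lower in 207 of 217 pairs that can be ranked; single reaction energies are shifted at least twice as much, 0.6 kcal/mol against 0.2 kcal/mol in the median; the accuracy of the continuum model is not what these counts test.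

This pair: a change of 0.1 kcal/mol in the difference, within the 0.5 kcal/mol that covers eight pairs in ten; in the gas phase as in the conductor-like model of toluene, the lower reaction energy belongs to the trimethylsilyl member.

How often such an estimate holds was counted on some computed cases of the class; for further cases it may hold less often.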